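Notes to self on the methyl shift in `[H]/N=C(C)/C=C(/N)O`. Start with what is attached where. With labels the reactant is `[H]/N=[C:8](/[CH:4]=[C:2](/N)O)[CH3:5]`. C8 is the imine carbon: it carries the imine nitrogen by a double bond, the methyl carbon C5, and the vinylic carbon C4. C4 has one hydrogen and is doubly bonded to C2. C2 bears an amino group and a hydroxyl group. So the chain C8, C4, C2 has a heteroatom-substituted carbon at each end, and the methyl group sits on the imine end.

The product is `N=[C:8]=[CH:4][C:2](N)(O)[CH3:5]`. Here C5 is attached to C2, which now has four single bonds: to the methyl carbon, the amino nitrogen, the hydroxyl oxygen and C4. C8 has given up its methyl group and is drawn with two cumulated double bonds, one to nitrogen and one to C4. Reading the changes off the drawings: C5-C2 forms, C5-C8 breaks, C8-C4 rises to a double bond, C2-C4 drops to a single bond. The methyl carbon moves from one end of the three-carbon chain to the other end. At the saddle point the reacting atoms C5, C8, C4 and C2 form a ring of four atoms.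

The saddle point and the minima on both sides were optimised at B3LYP-D3(BJ)/def2-SVP; the other levels are single points on those structures. Convention for everything below: unless something else is named, an energy here is an electronic energy at B3LYP-D3(BJ)/def2-SVP in the gas phase, and a barrier is counted from the minimum at the reactant end of the path.

Questions to keep open. How high is the barrier for carrying a methyl group across this chain? What energy separates the two minima? How far does each number differ between the levels used?

Barriers: with the saddle point and the minima on both sides kept as optimised at B3LYP-D3(BJ)/def2-SVP, the barrier in electronic energy above the minimum at the reactant end of the path in the gas phase comes to 79.6 kcal/mol at B3LYP-D3(BJ)/def2-SVP, 80.6 kcal/mol at B3LYP/def2-SVP, 82.6 kcal/mol at M06-2X/def2-TZVP and 81.8 kcal/mol at ωB97M-V/def2-TZVP.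

Reaction energies next, same order of levels. At the geometry's own level the calculation has a reaction energy in electronic energy between the minima at the two ends of the path at B3LYP-D3(BJ)/def2-SVP in the gas phase that comes to 22.4 kcal/mol. Leaving out the dispersion term, I get a reaction energy in electronic energy between the minima at the two ends of the path at B3LYP/def2-SVP//B3LYP-D3(BJ)/def2-SVP in the gas phase that comes to 22.5 kcal/mol. The next single point yields a reaction energy in electronic energy between the minima at the two ends of the path at M06-2X/def2-TZVP//B3LYP-D3(BJ)/def2-SVP in the gas phase that comes to 17.6 kcal/mol. The remaining one returns a reaction energy in electronic energy between the minima at the two ends of the path at ωB97M-V/def2-TZVP//B3LYP-D3(BJ)/def2-SVP in the gas phase that comes to 17.7 kcal/mol.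

Now the shifts of the barrier against the geometry's own level. For one of the triple-zeta single points, set against B3LYP-D3(BJ)/def2-SVP, M06-2X/def2-TZVP//B3LYP-D3(BJ)/def2-SVP raises the barrier, counted from the minimum at the reactant end of the path, by 3.0 kcal/mol, both in electronic energy in the gas phase. For the other, set against B3LYP-D3(BJ)/def2-SVP, ωB97M-V/def2-TZVP//B3LYP-D3(BJ)/def2-SVP raises the barrier, counted from the minimum at the reactant end of the path, by 2.2 kcal/mol, both in electronic energy in the gas phase.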